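First look at the structures: `COC(=O)[CH-:8][S@+:5](C)[CH2:9][C:3](Br)=[CH2:7]>>COC(=O)[C@@H:8]([CH2:7][C:3](Br)=[CH2:9])[S:5]C`.

As drawn, from left to right, this step is a [2,3]-sigmatropic rearrangement of an allylic sulfonium or ammonium ylide.

The forecaster pictured C8 as the nucleophilic end that would reach for C7. It reasoned that the ester group on C8 would lower the energy of the reactant and so raise the barrier. It expected the bromine on C3 to make C7 somewhat more electrophilic and to help the new bond along. The forecaster thought the same pull would slightly weaken the carbon-sulfur bond. It guessed a barrier with the cost of the ester counted in.

Then came the geometry. The forecaster thought sulfur large and its bond to carbon long and soft. It reasoned that the carbon-sulfur bond should break ahead of the carbon-carbon bond. It expected the new bond to have a distance still to close. The forecaster guessed a length for each of the two bonds on those grounds. It argued that the stretching at sulfur would outweigh the energy released. It concluded that the transition state would be neither early nor late, and it called that central.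

I read the drawing myself before I touch a number. C8 carries the ester group and a formal negative charge. S5 carries the methyl group and a formal positive charge. C9 links S5 to C3, and C3 carries the bromine. C7 is the methylene end of the double bond. C7-C8 forms. C9-S5 breaks. The product has no formal charge on any atom.

Now I go through the calculation, one question at a time. Energies are given in electronic energy at B3LYP-D3(BJ)/def2-TZVP//B3LYP-D3(BJ)/def2-SVP in the gas phase, unless something else is named, and a barrier is counted from the minimum at the reactant end of the path.

How high is the climb? The calculation gives a barrier of 9.7 kcal/mol in electronic energy above the minimum at the reactant end of the path at B3LYP-D3(BJ)/def2-TZVP//B3LYP-D3(BJ)/def2-SVP in the gas phase.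

The blind forecast of 18.0 kcal/mol for the barrier in electronic energy above the minimum at the reactant end of the path at B3LYP-D3(BJ)/def2-TZVP//B3LYP-D3(BJ)/def2-SVP in the gas phase was 8.3 kcal/mol too high.

Where does the step end? Next comes a reaction energy in electronic energy between the minima at the two ends of the path at B3LYP-D3(BJ)/def2-TZVP//B3LYP-D3(BJ)/def2-SVP in the gas phase that comes to -31.8 kcal/mol.

What kind of point sits at the top? The transition state carries a single imaginary frequency of 235i cm-1. As for the path itself, the path has a single stage.

Now the carbon-sulfur bond. The path opens with C9-S5 measuring 1.90 Å at the reactant end of the path. At the top of the climb I find C9-S5 measuring 2.38 Å at the transition state.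

The forecast of 2.40 Å for C9-S5 was 0.02 Å too long, which counts as a hit.

Now the carbon-carbon bond. The path closes with C7-C8 measuring 1.53 Å at the product end of the path. The optimised transition state has C7-C8 measuring 2.59 Å at the transition state.

The forecast of 2.25 Å for C7-C8 was 0.34 Å too short.

Distances alone leave me one question short. How far has each bond come? The bond orders are of Wiberg's kind, in the IAO basis and the charges are IAO charges, at B3LYP-D3(BJ)/def2-SVP.

I start with sulfur. The reactant end has 0.73 e on S5 at the reactant end of the path, and the transition state has 0.50 e on S5 at the transition state. Next I read -0.61 e on C8 at the reactant end of the path, and then -0.46 e on C8 at the transition state.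

Then the bonds. The transition state holds a C7-C8 bond order of 0.22 and a C9-S5 bond order of 0.38. Beside them stand a C3-C9 bond order of 1.36 and a C7-C3 bond order of 1.60.

I put these on a common scale. C7-C8 has made 21% of its change in bond order. C9-S5 has made 53% of its change in bond order. On average the two forming and breaking bonds stand at 37% of their change in bond order.

The blind forecast that the transition state would be central does not hold: this is an early transition state.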